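A: Which bonds change when this ring comes apart, and how high is its barrier?

B: Take it slowly, and start from the groups in the drawing: `C[Si](C)(C)C/C=[C:5]1/[CH2:2][C:3](=O)[O:7]1>>C[Si](C)(C)CC=[C:5]=[O:7].O=[C:3]=[CH2:2]`. As drawn, from left to right, this step is a [2+2] cycloreversion of a 4-alkylidene beta-lactone to two ketenes. The ring of the reactant has four atoms: C5, C2, C3 and O7. C2 is a methylene carbon bonded to both C5 and C3. C3 is the carbonyl carbon of the lactone and bears a doubly bonded oxygen outside the ring. O7 is the ring oxygen, joining C3 to C5. C5 bears no hydrogen; outside the ring it has a double bond to a carbon with one hydrogen, and that carbon carries a methylene group with a trimethylsilyl group on it. Two bonds break: C2-C5 and C3-O7. C2-C3 rises to a double bond, which gives the unsubstituted ketene `C=C=O`. O7-C5 rises to a double bond, which gives the silylated ketene `C[Si](C)(C)CC=C=O`. Every structure stays as optimised in the gas phase; a solvent model changes the energy alone; the barriers told here are electronic energies, all at B3LYP-D3(BJ)/def2-SVP; as its zero a barrier has the reactant at its lowest located minimum. This step has a barrier of 48.8 kcal/mol in the gas phase and one of 44.1 kcal/mol in a conductor-like polarizable continuum model of acetonitrile, and the shift is -4.7 kcal/mol. With 55 steps of this class counted, the barrier shifts by a median of -4.7 kcal/mol, in eight of ten steps by -7.1 kcal/mol to -2.9 kcal/mol; this step belongs to those counted and lies within that span. As for a further step of this class, the estimate of the barrier in the conductor-like model of acetonitrile is the value in the gas phase less 4.7 kcal/mol, plus or minus 2.4 kcal/mol (so far does the span reach from its median); the margin takes up the spread of the shift: how near a continuum model comes to a real solvent is another matter; the margin of this class is larger than half of its median shift (2.4 kcal/mol against 4.7 kcal/mol): in eight of ten counted steps the barrier shifts the same way, by -7.1 kcal/mol at one end and -2.9 kcal/mol at the other. Put to this step, the rule gives 48.8 kcal/mol less 4.7 kcal/mol, or 44.1 kcal/mol: to the tenth the barrier computed in the conductor-like model of acetonitrile; had nothing been taken off, 4.7 kcal/mol would lie between the two.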